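`O=[C:1]([CH:8]=[N+:3]=[N-:9])[CH2:4]Cc1ccoc1`

The bonds to look for are C4-C8, C4-C1 and C8-N3, in this reaction: `O=[C:1]([CH:8]=[N+:3]=[N-:9])[CH2:4]Cc1ccoc1>>[N:9]#[N:3].O=[C:1]=[CH:8][CH2:4]Cc1ccoc1`. As drawn, from left to right, this step is a Wolff rearrangement.

The reactant is a short chain with a diazo ketone at one end and a furan ring at the other. At the diazo end, N9 is the terminal nitrogen and carries the formal negative charge. N3 is the central nitrogen, carries the formal positive charge, and is double-bonded to both N9 and C8. C8 bears one hydrogen and is singly bonded to the carbonyl carbon C1. C1 bears the carbonyl oxygen and is also bonded to the methylene carbon C4. C4 bears two hydrogens and is joined through one further methylene group to the furan. That ring has five atoms, four carbons and one oxygen, and the chain is attached at a ring carbon that is not next to the ring oxygen. The ring stands unchanged on both sides of the arrow, and none of its atoms carries a label.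

Two bonds break and one forms. C8-N3 breaks, and N3 and N9 depart as dinitrogen, with N3-N9 drawn as a triple bond and neither atom carrying a formal charge. C4-C1 breaks and C4-C8 forms, so the methylene carbon C4, with the rest of the chain, is now attached to C8. C1-C8 rises to a double bond. The new molecule is a ketene: C1 bears a double bond to oxygen and a double bond to C8, while C8 bears its hydrogen and C4.

Counted from the reactant at its lowest located minimum: electronic energies, gas phase, geometries from B3LYP-D3(BJ)/def2-SVP throughout. This step's barrier reads 43.4 kcal/mol at B3LYP-D3(BJ)/def2-SVP and 37.6 kcal/mol at B3LYP-D3(BJ)/def2-TZVP, a move by -5.8 kcal/mol. Eight of ten of the 103 steps of its class computed alike show a move between -6.2 kcal/mol and -4.9 kcal/mol, with a median of -5.7 kcal/mol: this step lies inside that span. What to allow for on a next step of this class computed alike: 0.8 kcal/mol around the barrier at B3LYP-D3(BJ)/def2-SVP with the class's median added, as in eight of ten or more of these steps. For this step too the sum came within the allowance: 37.7 kcal/mol, 0.1 kcal/mol from its barrier at B3LYP-D3(BJ)/def2-TZVP; taken as it is, the barrier at B3LYP-D3(BJ)/def2-SVP misses that at B3LYP-D3(BJ)/def2-TZVP by 5.8 kcal/mol; this step is itself among the 103 steps counted.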